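In the reaction `COC(=O)[C:6]#[N+:1][N-:2]C.CC[C:3](C)=[CH2:8]>>CC[C@:3]1(C)[N:2](C)[N:1]=[C:6](C(=O)OC)[CH2:8]1`, C6 carries the ester group and N2 carries a methyl group, while on the alkene C3 bears a methyl and an ethyl group and C8 is a methylene end. Two bonds form, C6-C8 and N2-C3, while C8-C3 drops to a single bond and C6-N1 drops from a triple to a double bond. The product holds a five-membered ring with two adjacent nitrogens. The step drawn here, read from left to right, is a 1,3-dipolar cycloaddition of a nitrile imine to an alkene.

The forecaster reasoned that the ester group on C6 would withdraw electron density and lower the dipole's empty orbital. It reasoned that the two alkyl groups on C3 would raise the filled orbital of the alkene. The forecaster judged this frontier orbital match good. It thought dipoles of this kind very reactive. The forecaster concluded that the addition would be easy. On the energy of the whole step, the forecaster reasoned that two new sigma bonds would be gained at the expense of two pi bonds. It expected ring closure to relieve the charge-separated dipole. It also expected the carbon-nitrogen double bond to stay conjugated with the ester group.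

Any figure for the barrier needs a convention, and here the level is ωB97M-V/def2-TZVP//B3LYP-D3(BJ)/def2-SVP in the gas phase, the energies are given in electronic energy and a barrier is counted from the separated molecules, unless something else is named. The calculation gives a 7.6 kcal/mol barrier at ωB97M-V/def2-TZVP//B3LYP-D3(BJ)/def2-SVP in the gas phase, in electronic energy, above the separated molecules. The blind forecast of 12.0 kcal/mol for the barrier in electronic energy above the separated molecules at ωB97M-V/def2-TZVP//B3LYP-D3(BJ)/def2-SVP in the gas phase turned out 4.4 kcal/mol too high.

Zero-point energy enters next, with an 8.2 kcal/mol barrier at ωB97M-V/def2-TZVP//B3LYP-D3(BJ)/def2-SVP in the gas phase, in electronic energy with zero-point energy, above the separated molecules as the result. The enthalpy of activation is the heat content of the transition state minus that of the starting point, at constant pressure. For this step the saddle point comes with an 8.0 kcal/mol barrier at ωB97M-V/def2-TZVP//B3LYP-D3(BJ)/def2-SVP in the gas phase, in enthalpy, above the separated molecules. The free energy follows, and there the saddle point stands at a 20.4 kcal/mol barrier at ωB97M-V/def2-TZVP//B3LYP-D3(BJ)/def2-SVP in the gas phase, in free energy (harmonic, 1 atm), above the separated molecules. At B3LYP-D3(BJ)/def2-SVP in the gas phase, free energy (harmonic, 1 atm) in place of electronic energy raises the barrier, counted from the separated molecules, by 12.8 kcal/mol. The treatment of low modes gives a 21.3 kcal/mol barrier at ωB97M-V/def2-TZVP//B3LYP-D3(BJ)/def2-SVP in the gas phase, in free energy (low modes after Grimme, 1 atm), above the separated molecules. The change of standard state gives an 18.5 kcal/mol barrier at ωB97M-V/def2-TZVP//B3LYP-D3(BJ)/def2-SVP in the gas phase, in free energy (harmonic, 1 M), above the separated molecules. With the two treatments combined, the value is a 19.4 kcal/mol barrier at ωB97M-V/def2-TZVP//B3LYP-D3(BJ)/def2-SVP in the gas phase, in free energy (low modes after Grimme, 1 M), above the separated molecules.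

The count can also start from the complex of the two partners, the minimum at the reactant end of the path. Counted from the complex of the two partners the barrier in electronic energy at B3LYP-D3(BJ)/def2-SVP in the gas phase is 7.7 kcal/mol higher than counted from the separated molecules. The depth of the complex is no sharp number here: in a double-zeta basis close partners borrow each other's basis functions, and that lowers both the complex and the transition state by a few kcal/mol against the separated molecules. The discussion now returns to its main level, with the complex kept as the zero. That zero yields a 13.1 kcal/mol barrier at ωB97M-V/def2-TZVP//B3LYP-D3(BJ)/def2-SVP in the gas phase, in electronic energy, above the complex of the two partners. In free energy it yields a 14.3 kcal/mol barrier at ωB97M-V/def2-TZVP//B3LYP-D3(BJ)/def2-SVP in the gas phase, in free energy (harmonic, 1 atm), above the complex of the two partners.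

What remains is where the step leads. The calculation finds a -65.8 kcal/mol reaction energy at ωB97M-V/def2-TZVP//B3LYP-D3(BJ)/def2-SVP in the gas phase, in electronic energy, between the minima at the two ends of the path. It also finds a -59.6 kcal/mol reaction energy at B3LYP-D3(BJ)/def2-SVP in the gas phase, in electronic energy, between the minima at the two ends of the path. The two sides show a -72.6 kcal/mol reaction energy at ωB97M-V/def2-TZVP//B3LYP-D3(BJ)/def2-SVP in the gas phase, in electronic energy, between the separate, relaxed molecules of the two sides. The blind forecast of -52.0 kcal/mol for the reaction energy in electronic energy between the separate, relaxed molecules of the two sides at ωB97M-V/def2-TZVP//B3LYP-D3(BJ)/def2-SVP in the gas phase turned out 20.6 kcal/mol too high.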